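`N[CH:1]=[CH2:7].C[C:4](=[CH2:6])[NH2:10]`
`C[C:4](N)=[CH2:6].C=[CH:1][NH2:8]`

In channel 1 the reacting atoms close a ring of six at the transition state: C1, C7, H10, N10, C4 and C6. In channel 2 the ring has four atoms: C4, C1, N8 and C6. Both channels begin with the same two molecules, `C=CN` and `C=C(C)N`.

What does each channel do with them? Channel 1 is `N[CH:1]=[CH2:7].C[C:4](=[CH2:6])[NH2:10]>>[H]/[N:10]=[C:4](\C)[CH2:6][CH:1](N)[CH3:7]`. Here C1-C6 forms, C7-H10 forms and N10-H10 breaks. In the drawn structures C4-N10 rises to a double bond, while C6-C4 drops to a single bond and C1-C7 drops to a single bond. The product is `[H]/N=C(\C)CC(C)N`, one molecule with an imine group and an amino group.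

Channel 2 is `C[C:4](N)=[CH2:6].C=[CH:1][NH2:8]>>C=[CH:1][C:4](C)(N)[CH2:6][NH2:8]`. Here C4-C1 forms and C6-N8 forms, and N8-C1 breaks; C4-C6 drops to a single bond. The amino group N8 stands on C1 in the reactant and on C6 in the product `C=CC(C)(N)CN`, and the vinyl group is kept.

Three things are open. How long are the changing bonds at each saddle point? How far has each come there? How high is each barrier?

What does the six-atom ring look like at the saddle point? The optimised structure has lengths of 1.30 Å for C7-H10 and 2.45 Å for C1-C6 and 1.41 Å for N10-H10 at the transition state of channel 1. H10 sits between the nitrogen it is bonded to in the reactant and the carbon that holds it in the product.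

And the four-atom ring? Its saddle point shows lengths of 1.78 Å for C4-C1 and 1.92 Å for C6-N8 and 1.50 Å for N8-C1 at the transition state of channel 2.

How is the share of change of a bond judged? For that, the charges are IAO charges and the bond orders are of Wiberg's kind, in the IAO basis, at B3LYP-D3(BJ)/def2-SVP on the data set's geometries.

Which of the two new bonds of channel 1 has come further? On this pair: at the transition state of channel 1, C1-C6 is less advanced than C7-H10.

How do the new bonds of channel 2 stand beside the breaking one? For the carbon-carbon bond, at the transition state of channel 2, C4-C1 is further along than N8-C1. For the carbon-nitrogen bond, C6-N8 is further along than N8-C1 at the transition state of channel 2. In lengths, N8-C1 at the transition state of channel 2, 1.50 Å, is shorter than C6-N8, 1.92 Å.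

Where does each saddle point lie between its two sides? By the calculation, the transition state is central in both channels.

Now the energies need a convention: the level is B3LYP-D3/TZVP in the gas phase and the energies are given in electronic energy, unless something else is named; a barrier is counted from the separate reactants, each as the data set optimised it on its own. The energies are the RGD1 data set's own, at B3LYP-D3/TZVP; the set assigned each saddle point to its reaction with a trained classifier and reports no path followed from any of them at a DFT level; bond orders and charges are ours, at B3LYP-D3(BJ)/def2-SVP on the data set's geometries.

How high are the barriers? Computed from the common zero, going from channel 1 to channel 2 raises the barrier in electronic energy at B3LYP-D3/TZVP in the gas phase (above the separate reactants, each as the data set optimised it on its own) by 37.7 kcal/mol, from 27.3 kcal/mol to 65.0 kcal/mol.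

What is the verdict on the fork? In the calculation, channel 1 has the lower barrier of the two channels told here.

What do the two product sides come to? Set side by side, the reaction energy in electronic energy at B3LYP-D3/TZVP in the gas phase (between the molecules of the two sides, each as the data set optimised it on its own) on channel 1, -20.3 kcal/mol, is lower than that on channel 2, -10.3 kcal/mol.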